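`CC(C)/[CH:4]=[S+:1]/[O-:6].Brc1ccc([CH:3]=[CH2:8])cc1`

Bonds C4-C3 and O6-C8 have to be made in `CC(C)/[CH:4]=[S+:1]/[O-:6].Brc1ccc([CH:3]=[CH2:8])cc1>>CC(C)[C@@H:4]1[S:1][O:6][CH2:8][C@H:3]1c1ccc(Br)cc1`. As drawn, from left to right, this step is a 1,3-dipolar cycloaddition of a sulfine (a thiocarbonyl oxide) to an alkene. This sulfine has two forms, and this step starts from the one with the larger group on carbon across from the oxygen; its barrier and reaction energy count from that form alone.

What does the sulfine bring to these bonds? In `CC(C)/[CH:4]=[S+:1]/[O-:6]`, C4 carries one hydrogen and an isopropyl group and is double bonded to S1. S1 has a formal positive charge, and O6, bound to S1 alone, has a formal negative charge. C4 and O6 are the two ends that take up new partners, with S1 between them.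

What does the alkene bring? In `[CH2:8]=[CH:3]c1ccc(Br)cc1`, C3 and C8 are joined by a double bond. C3 carries one hydrogen and a benzene ring with bromine at the para position. C8 is a methylene end with two hydrogens.

Which end joins which? As drawn, C4 binds the aryl-bearing carbon C3, and O6 binds the methylene carbon C8. C4-S1 drops to a single bond, and C3-C8 drops to a single bond.

What stands at the end of the step? The product `CC(C)[C@@H:4]1[S:1][O:6][CH2:8][C@H:3]1c1ccc(Br)cc1` is a neutral, saturated ring of five atoms, in the order C4, S1, O6, C8, C3, with no formal charge on S1 or O6. S1 is bound to its two ring neighbours by single bonds. C4 and C3 are drawn as stereocentres, each with one hydrogen, and C8 is a ring methylene.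

As its zero a barrier has the separated molecules; the barriers told here are electronic energies, all at B3LYP-D3(BJ)/def2-SVP; every structure stays as optimised in the gas phase; a solvent model changes the energy alone. From the gas phase to a conductor-like polarizable continuum model of acetonitrile this step's barrier goes from 7.5 kcal/mol to 10.4 kcal/mol, a shift of +2.9 kcal/mol with the change of medium. Taking the 492 counted steps of the class together, the shift of the barrier has +2.5 kcal/mol as its median and +1.2 kcal/mol to +3.6 kcal/mol as the span of eight in ten; this step, itself counted, lies within that span. With a further step of the class in view, the estimate of the barrier in the conductor-like model of acetonitrile is the value in the gas phase plus 2.5 kcal/mol, in most cases within 1.3 kcal/mol, the farthest that the span runs from its median; that margin is on the change of medium alone; at 1.3 kcal/mol the margin is over half of the median's 2.5 kcal/mol: the rule says which way the barrier shifts rather than how far. On the present step 7.5 kcal/mol plus 2.5 kcal/mol comes out at 10.0 kcal/mol, beside 10.4 kcal/mol computed in the conductor-like model of acetonitrile, and that leaves 0.4 kcal/mol, inside the margin; without the 2.5 kcal/mol of the rule the gap is 2.9 kcal/mol.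

How often such an estimate holds was counted on some computed cases of the class; for further cases it may hold less often.

The path computed for this step runs through the exo saddle point, though the endo one is lower in energy. Oxidised sulfur needs a larger basis than def2-SVP. On the same geometries the more reliable ωB97M-V/def2-TZVP gives this step a gas-phase barrier of 18.8 kcal/mol.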